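I begin with what the forecaster had. It had the structures, the list of bonds that change and the question. It had no number of the calculation. I look at the drawing it saw: `c1(ccccc1)O[C@]([NH2+:2][C@H](C(N[C@H](C(N[C@H](C(OC)=O)CO)=O)C(C)C)=O)CS)([O-:3])OC(C)(C)C.c1cc[nH:7][c:6](=[O:4])c1>>[C@H](NC(=O)[C@H](C(C)C)NC([C@H](CS)[NH:2][C@@](Oc1ccccc1)([OH:3])OC(C)(C)C)=O)(CO)C(=O)OC.[n:7]1[c:6]([OH:4])cccc1`. The step is a proton relay by way of 2-pyridone that turns a zwitterionic tetrahedral adduct into the neutral one.

I read the left side. N2 carries a positive charge and two hydrogens, one of them H2. O3 carries a negative charge. N2 and O3 are bonded to one carbon, which also bears a phenoxy group and a tert-butoxy group. The pyridone holds H7 on N7, and O4 is double-bonded to C6. I read the right side. The former H7 is bonded to O3 and the former H2 is bonded to O4. N7 bears no hydrogen there. I commit to the list. O3-H7 and H2-O4 form. N2-H2 and N7-H7 break.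

Now the forecaster's thinking. The forecaster reasoned that losing this charge separation in the gas phase should release a great deal of energy. It argued that the partners were preorganised. It judged that little heavy-atom motion would be needed. It reasoned that proton motion of this kind should have a very low electronic barrier. Zero-point and thermal corrections should shrink it further. It guessed one figure for the free energy barrier from this. The forecaster thought that O3 remained a very strong base. The forecaster reasoned that the transfer of H7 should come first because the alkoxide would be the driving force. It pictured H7 near the midpoint between N7 and O3. It expected N7-H7 to be clearly stretched beyond its normal length. It expected O3-H7 to be fairly short. It guessed one length for each of these two bonds.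

I leave the forecast now and take the calculation. Behind the energies and coordinates stands the neural network potential OrbMol v2. Gas-phase free energy (low modes after Grimme, 1 atm and 298 K) is meant, counted from the minimum at the start of the path; at the start of the path the molecules lie together as one complex.

How high is the step? It has a barrier of 1.4 kcal/mol. The blind forecast of 3.0 kcal/mol for the barrier proved 1.6 kcal/mol too high. For the reaction as a whole I note a reaction energy of -2.4 kcal/mol, from start to end of the path, where the products remain together as one complex. The start is one located arrangement of the partners, in one conformer, which need not be the lowest.

Next, the bonds. The bond orders are of Wiberg's kind, taken from GFN2-xTB. I take H2. At N2 I find N2-H2 measuring 1.04 Å at the path's reactant end. The saddle point has an N2-H2 separation of 1.10 Å at the saddle point and an H2-O4 distance of 1.50 Å in the transition state. The product has H2-O4 of length 0.99 Å at the path's product end. At the transition state this proton's bonds carry a bond order of 0.70 for N2-H2 in the transition state and a bond order of 0.19 for H2-O4. The pyridone shows a bond order of 1.36 for O4-C6.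

I turn to H7. Its bonds carry a bond order of 0.36 for N7-H7 and a bond order of 0.50 for O3-H7. In the pyridone on the left I find N7-H7 measuring 1.05 Å at the start of the path. At the saddle point the same bond has an N7-H7 separation of 1.35 Å in the transition state. The guess of 1.28 Å for N7-H7 lay 0.07 Å too short. N7-H7 at the saddle point, 1.35 Å, is longer than N2-H2, 1.10 Å.

One bond remains. The product has O3-H7 at 0.99 Å at the end of the path. The saddle point has O3-H7 of length 1.15 Å in the transition state. The forecast of 1.20 Å for O3-H7 turned out 0.05 Å too long. The potential approximates ωB97M-V with def2-TZVPD. The energy of the saddle point was lowered by three tenths of a kcal/mol, a correction fitted to DFT on similar steps. The drawing leaves out a hydrogen bond from a hydrogen on nitrogen of the substrate to a carbonyl oxygen of the substrate, present at the start and at the saddle point.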